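`C[C:3]#[CH:4].c1coc([S:8][OH:9])c1`

C4-H9 and C3-S8 have to form and O9-H9 has to break in `C[C:3]#[CH:4].c1coc([S:8][OH:9])c1>>C[C:3](=[CH2:4])[S@:8](c1ccco1)=[O:9]`. The step drawn here, read from left to right, is a syn addition of a sulfenic acid to an alkyne over five centres, giving the vinyl sulfoxide. Partner A is `[CH:4]#[C:3]C`, which bears C3 and C4, and partner B is `[OH:9][S:8]c1ccco1`, which bears H9, S8 and O9. C3 carries the methyl group, C4 carries a hydrogen of its own, and S8 is bonded to the furan ring at the carbon next to the ring oxygen. H9 has to travel from O9 to C4, and S8 attaches to C3. C4-C3 is drawn triple on the left and double on the right, and S8-O9 rises to a double bond. Does one passage carry all of this? How stretched are the three bonds at the saddle point, which partner gives electrons, and what does the bending cost?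

The optimised transition state has 1.38 Å for C4-H9 and 2.45 Å for C3-S8 and 1.21 Å for O9-H9 at the transition state. For scale, the path opens with an O9-H9 distance of 0.98 Å at the reactant end of the path and ends with a C4-H9 distance of 1.09 Å at the product end of the path. Charges are IAO charges and bond orders are Wiberg bond orders in the IAO basis, at B3LYP-D3(BJ)/def2-SVP. On that measure, how far has each bond come? C4-H9 has covered 43% of the way to its product bond order at the transition state, C3-S8 has covered 39% of the way to its product bond order and O9-H9 has covered 45% of the way to its product bond order. On average the three forming and breaking bonds stand at 42% of their change in bond order, and the transition state is central.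

Is anything hidden between the two ends, such as an intermediate? The path has a single stage. And the hydrogen, does it leave O9 and arrive at C4 in one motion? Along the path O9-H9 and C4-H9 change together. What moves at the saddle point? The structure has a single imaginary frequency of 1163i cm-1. Of the stretching of the three forming and breaking bonds in the imaginary mode, C4-H9 makes up 49%, and of the stretching of the three forming and breaking bonds in the imaginary mode, O9-H9 makes up 50%.

Which partner gives electrons? Partner B has given up 0.07 e of charge at the transition state, and partner A has taken up 0.07 e of charge at the transition state.

How high is the barrier? The setting, unless another is named: free energy (harmonic, 1 M), ωB97M-V/def2-TZVP//B3LYP-D3(BJ)/def2-SVP, the gas phase, with a barrier measured from the separated molecules. The calculation gives a barrier of 25.4 kcal/mol in free energy (harmonic, 1 M) above the separated molecules at ωB97M-V/def2-TZVP//B3LYP-D3(BJ)/def2-SVP in the gas phase. What does it cost, in electronic energy, to bend each partner into shape? The electronic distortion energy of partner A at B3LYP-D3(BJ)/def2-SVP in the gas phase, 17.3 kcal/mol, is smaller than that of partner B, 28.3 kcal/mol. The 17.3 kcal/mol of electronic energy to distort partner A, the 28.3 kcal/mol of electronic energy to distort partner B and the electronic interaction energy of -34.8 kcal/mol between them add up to the barrier of 10.8 kcal/mol in electronic energy above the separated molecules at B3LYP-D3(BJ)/def2-SVP in the gas phase. Where does the step end? It closes with a -11.7 kcal/mol reaction energy in free energy (harmonic, 1 M) between the separate, relaxed molecules of the two sides at ωB97M-V/def2-TZVP//B3LYP-D3(BJ)/def2-SVP in the gas phase.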